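In `C[Si](C)(C)[N:3]=[N+:9]=[N-:5].Cl[C:1]#[CH:7]>>C[Si](C)(C)[n:3]1[n:9][n:5][c:1](Cl)[cH:7]1` the bonds to be made are N3-C7 and N5-C1, and no bond has to be broken outright: what gives way is bond order, in N3-N9, N9-N5 and C7-C1. The step drawn here, read from left to right, is a 1,3-dipolar cycloaddition of an azide to an alkyne.

The azide is trimethylsilyl azide, `C[Si](C)(C)[N:3]=[N+:9]=[N-:5]`. Its three nitrogens stand in a row, N3, N9, N5, joined by two double bonds as drawn. The middle atom N9 carries the formal positive charge and the end atom N5 the formal negative charge. The other end, N3, bears the silicon with its three methyl groups. The alkyne is chloroacetylene, `[CH:7]#[C:1]Cl`, a molecule of just two carbons joined by the triple bond C7-C1. C1 bears the chlorine and C7 bears the hydrogen.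

Both partners have two different ends, and the drawing pairs them in one particular way: the silicon-bearing nitrogen N3 goes to the hydrogen-bearing carbon C7, and the negatively charged end N5 goes to the chlorine-bearing carbon C1. At the saddle point the reacting atoms N3, N9, N5, C1 and C7 form a ring of five atoms.

The product, `C[Si](C)(C)[n:3]1[cH:7][c:1](Cl)[n:5][n:9]1`, is a triazole: a new five-membered ring of three nitrogens and two carbons, closed by the new bonds N3-C7 and N5-C1. The silicon group now sits on a ring nitrogen, the chlorine and the hydrogen on the two ring carbons, and the formal charges of the azide are gone.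

On geometries from B3LYP-D3(BJ)/def2-SVP throughout: electronic energies in the gas phase, with barriers from the separated molecules. Between B3LYP/def2-SVP and B3LYP-D3(BJ)/def2-SVP this step's barrier moves by -5.4 kcal/mol: from 23.5 kcal/mol to 18.1 kcal/mol. Over 125 steps of the class, computed alike, that change has a median of -6.6 kcal/mol; its middle eight tenths run from -8.0 kcal/mol to -5.2 kcal/mol: this step lies inside that span. A next step of this class computed alike: its barrier at B3LYP/def2-SVP plus the class's median, give or take 1.4 kcal/mol, is what to expect at B3LYP-D3(BJ)/def2-SVP: it held in eight of ten or more of these steps. Held against this step: the sum, 16.9 kcal/mol, lies 1.2 kcal/mol from the barrier at B3LYP-D3(BJ)/def2-SVP, 18.1 kcal/mol: inside the allowance.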